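`C[Si](C)(C)[N:3]=[N+:8]=[N-:5].CC(=O)[C:2]#[CH:4]`

Let us take this case slowly, and you keep your eye on five atoms. Begin with the ring in which the bonds change: N3, N8 and N5 from the azide, C2 and C4 from the alkyne. At the transition state the reacting atoms form a ring of five atoms. The azide is `C[Si](C)(C)[N:3]=[N+:8]=[N-:5]`, and you can read off that N3 carries the trimethylsilyl group, N8 is the middle nitrogen with the formal positive charge, and N5 is the terminal nitrogen with the formal negative charge. The alkyne is `CC(=O)[C:2]#[CH:4]`. Which carbon bears what? C2 carries the acetyl group, C4 carries the hydrogen.

Now look at the product, `CC(=O)[c:2]1[n:5][n:8][n:3]([Si](C)(C)C)[cH:4]1`. Two bonds form. N3-C4 is a new bond, and N5-C2 is a new bond as well. The silyl group is still on N3 and the acetyl group still on C2, so in the ring as drawn these two groups sit on atoms that are separated by C4.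

That leaves you with the open questions. Where on the path does the transition state lie? How high is the barrier? Do the bonds change in one go or in separate episodes? And how do the lengths of the two new bonds stand near each end of the path?

Two conventions, then we walk. On the words used for the bonds, by bond order is meant the Wiberg bond order in the IAO basis, by charge the IAO charge. On the energies, what follows is electronic energy at B3LYP-D3(BJ)/def2-SVP in the gas phase wherever nothing else is named, with each barrier counted from the complex of the two partners.

Start at the reactant end and look at the two gaps that have to close, from N3 across to C4 and from N5 across to C2. In the calculation, at 3% of the stretch of the path in which the bonds change the electronic energy at B3LYP-D3(BJ)/def2-SVP in the gas phase is 14.6 kcal/mol above the complex of the two partners, with N3-C4 at 2.37 Å (bond order 0.10), N5-C2 at 2.64 Å (0.05).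

Where is the top of the path? The computed path says that the transition state comes at 33% of the stretch of the path in which the bonds change. How does that rank? Judged by how far the bond changes have come, the transition state is early.

How high is that top? The calculation yields a barrier in electronic energy above the complex of the two partners at B3LYP-D3(BJ)/def2-SVP in the gas phase that comes to 22.2 kcal/mol. You also have a barrier in electronic energy above the complex of the two partners at ωB97M-V/def2-TZVP//B3LYP-D3(BJ)/def2-SVP in the gas phase that comes to 24.1 kcal/mol.

Next, watch each new bond for the place where it reaches its midpoint. For the bond at the silylated nitrogen, N3-C4 is half changed at 51% of the stretch of the path in which the bonds change. For the bond at the acetyl-bearing carbon, N5-C2 is half changed at 60% of that stretch.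

Is there a pause anywhere between the two ends? As for the shape of the whole event, along the path the bonds change in one stage.

Finally go to the product end and look at the same two contacts again, now as edges of the closed ring. There the computed path shows that at 98% of the stretch of the path in which the bonds change the electronic energy at B3LYP-D3(BJ)/def2-SVP in the gas phase is 44.2 kcal/mol below the complex of the two partners, with N3-C4 at 1.41 Å (bond order 1.22), N5-C2 at 1.46 Å (1.22).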